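`c1cccc(C(/[CH:1]=[CH:7]/c2cnccc2)=O)c1.C1[CH:6]=[CH:5][CH:9]=[CH:3]1.c1(cc(cc(C(F)(F)F)c1)C(F)(F)F)NC(=S)Nc1cc(cc(c1)C(F)(F)F)C(F)(F)F`

Student: How do I read this step from the structures, and what does its transition state look like?

Tutor: Let us aim at one pointed question: is C7-C6 or C1-C3 the shorter new bond at the transition state? Look at the reaction as drawn: `c1cccc(C(/[CH:1]=[CH:7]/c2cnccc2)=O)c1.C1[CH:6]=[CH:5][CH:9]=[CH:3]1.c1(cc(cc(C(F)(F)F)c1)C(F)(F)F)NC(=S)Nc1cc(cc(c1)C(F)(F)F)C(F)(F)F>>c1cc(cnc1)[C@@H:7]1[C@H:6]2[CH:5]=[CH:9][C@H:3](C2)[C@H:1]1C(=O)c1ccccc1.S=C(Nc1cc(cc(C(F)(F)F)c1)C(F)(F)F)Nc1cc(C(F)(F)F)cc(C(F)(F)F)c1`.

Read left to right, the step is a Diels-Alder reaction of an unsaturated carbonyl compound with a thiourea beside it.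

In the substrate, C1 and C7 are joined by a double bond. C1 carries the carbonyl group with its phenyl ring, and C7 carries the pyridine ring. In the cyclopentadiene, C6-C5 and C9-C3 are the double bonds, C5-C9 is the single bond between them, and a methylene group links C6 to C3. The diaryl thiourea stands on both sides of the arrow, drawn the same, and each of its aryl rings carries two trifluoromethyl groups.

Now compare the two sides. C7-C6 and C1-C3 are new bonds in the product. C1-C7, C6-C5 and C9-C3 each drop to a single bond, and C5-C9 becomes a double bond. What lengths do the new bonds have at the transition state? What are the bond orders there? What is the barrier? OrbMol v2 (a neural network potential) supplied structures and energies. The potential was fitted to ωB97M-V with def2-TZVPD. Energies and geometries both include a correction from a small network trained on related steps at the potential's target DFT level.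

Take the lengths: C7-C6 at the transition state, 2.05 Å, is shorter than C1-C3, 2.41 Å. For comparison, the product has C7-C6 at 1.57 Å at the path's end and a C1-C3 distance of 1.58 Å at the product end of the path.

A word on terms: bond orders are Wiberg's, computed with GFN2-xTB. The saddle point shows a bond order of 0.40 for C7-C6 in the transition structure and a bond order of 0.20 for C1-C3. For the bonds drawn double in the reactants, the computed structure shows a bond order of 1.38 for C1-C7, a bond order of 1.40 for C6-C5 and a bond order of 1.51 for C9-C3. Beside them stands a bond order of 1.39 for C5-C9, on the bond drawn single in the cyclopentadiene.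

Now the energies. As a convention, values are gas-phase electronic energy, counted from the path's first minimum; at the reactant end the molecules lie together as one complex. For this step the calculation returns a 16.0 kcal/mol barrier. One conformer and arrangement of the partners was followed, and a lower one may exist.

And the reaction energy? The computed step has an energy of reaction of -21.3 kcal/mol from start to end of the path, with the products together as one complex. A hydrogen bond that is not drawn joins a hydrogen on nitrogen of the diaryl thiourea to a carbonyl oxygen at all three points. The carbonyl group on the alkene lies under the diene (endo), and the other approach is not told here.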